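Question: in the reaction `[CH3:7][OH:8].COC[C:9](c1ccc(F)cc1)=[O:6]>>[CH2:7]=[O:8].COC[C@H:9](c1ccc(F)cc1)[OH:6]`, which bonds change between the named atoms, and how high is the barrier of the step?

In the ketone `COC[C:9](=[O:6])c1ccc(F)cc1`, C9 carries a para-fluorophenyl ring and a methoxymethyl group and is double-bonded to O6. In methanol, `[CH3:7][OH:8]`, C7 carries three hydrogens, among them H7, and a single bond to O8, and O8 bears H8.

As drawn, from left to right, this step is an uncatalysed transfer of two hydrogens from an alcohol to a carbonyl group.

The hydrogens come from the neighbouring atoms C7 and O8 and are received by the neighbouring atoms C9 and O6. H7 is bonded to carbon on both sides of the arrow: the H7-C7 bond breaks and the H7-C9 bond forms. H8 is bonded to oxygen on both sides: the O8-H8 bond breaks and the H8-O6 bond forms. The C7-O8 bond rises to a double bond, and the C9-O6 bond drops to a single bond. The products are formaldehyde, `[CH2:7]=[O:8]`, and the secondary alcohol `COC[C@@H:9]([OH:6])c1ccc(F)cc1`, in which C9 now bears the former H7 and O6 now bears the former H8.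

B3LYP-D3(BJ)/def2-SVP, gas phase, for energies, geometries and harmonic frequencies alike; in this class two molecules meet at the saddle point, and both barriers count from the separated molecules. The energy that vibrations keep at absolute zero, the zero-point energy, differs between starting point and saddle point: that difference is added to the electronic barrier. -3.0 kcal/mol: that is the correction of this step, whose barrier is 22.9 kcal/mol in electronic energy and 19.9 kcal/mol with zero-point energy. Among 131 steps of this class the correction runs from -2.9 kcal/mol to -2.0 kcal/mol in four cases of five, with -2.4 kcal/mol as its median; the step told here lies under that range. For a further step of the class: its electronic barrier less 2.4 kcal/mol, margin 0.5 kcal/mol: enough in at least four of five counted steps. Applied here the rule yields 20.5 kcal/mol, the calculation 19.9 kcal/mol; that leaves 0.6 kcal/mol, which is outside the margin. This step's electronic barrier is better taken from ωB97M-V/def2-TZVP, which on the same geometries gives 31.7 kcal/mol.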